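Which bonds have to be made and broken in `C1COC([C:1](C2OCCO2)=[O+:7][O-:3])O1.[OH2:9]>>C1COC([C:1](C2OCCO2)([O:7][OH:3])[OH:9])O1`? C1-O9 and O3-H9 are new on the product side, and O9-H9 is gone.

The step drawn here, read from left to right, is an addition of the O-H bond of a single water or alcohol molecule across a carbonyl oxide, computed in the gas phase.

What does each molecule on the left bring to this? The larger one has its reacting carbon, C1, joined by a double bond to O7, and O3 stands at the end of the oxygen chain. The drawing gives O7 a formal positive charge and O3 a formal negative charge, and these cancel over the molecule as a whole. The smaller one is water, with O9 as its oxygen and H9 as one of its two hydrogens.

What else is attached at the reacting carbon? C1 bears two identical five-membered rings. Each ring holds two oxygen atoms, and the ring carbon between those oxygens is the one bonded to C1.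

What stands on the right? The product is a single uncharged molecule in which C1 has four neighbours, where it had three on the left. C1-O7 drops to a single bond. O9 keeps its remaining hydrogen and is a hydroxy group on C1. The former H9 is now bonded to O3, which completes a hydroperoxy group attached through O7. Neither O7 nor O3 carries a formal charge on this side.

Each reaction energy is the difference between the separate, relaxed molecules of the two sides: what the product side has, less what the reactant side has; energies, geometries and harmonic frequencies alike come from B3LYP-D3(BJ)/def2-SVP, gas phase; throughout this class two molecules become one.

This step has an electronic reaction energy of -56.8 kcal/mol; with zero-point energy it stands at -51.8 kcal/mol: a correction of +5.0 kcal/mol.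

Every vibration keeps some energy even at absolute zero, its zero-point energy; where two molecules join, part of their translation and rotation turns into new vibrations, which add to the product side's zero-point energy.

Taking every class together, over 22,029 computed steps in which two molecules become one, none larger than 28 non-hydrogen atoms, the median of the corrections is +4.5 kcal/mol and four in five fall between +3.4 kcal/mol and +5.6 kcal/mol; a step of an unknown class can go by this: add 4.5 kcal/mol to its electronic reaction energy, give or take 1.1 kcal/mol. That count is mostly of cycloadditions, though, and a whole class of any kind can lie outside its margin.

In this one class 95 steps are counted: median correction +3.7 kcal/mol, four fifths of them between +2.9 kcal/mol and +4.9 kcal/mol; the step told here stands over that range.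

With the class known, add 3.7 kcal/mol to a further step's electronic reaction energy to get the one with zero-point energy, with a margin of 1.2 kcal/mol (how far that range reaches from its median); a margin here is on the correction alone, not on the reaction energy's own accuracy.

On this step, by the count of molecules alone, -56.8 kcal/mol plus 4.5 kcal/mol gives -52.3 kcal/mol, 0.5 kcal/mol from the computed -51.8 kcal/mol: inside the count's margin of 1.1 kcal/mol.

With the class known, -56.8 kcal/mol plus 3.7 kcal/mol comes to -53.1 kcal/mol, which leaves 1.3 kcal/mol to the computed -51.8 kcal/mol, outside the class's margin of 1.2 kcal/mol; of the two the rule by the count of molecules lands nearer.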